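`CC(C)/[C:2](C)=[S+:7]/[O-:4].C[C:5]#[C:9]Br>>CC(C)[C@:2]1(C)[S:7][O:4][C:5](C)=[C:9]1Br`

`C/[C:2](CC#N)=[S+:7]\[O-:4].C[C:5]#[C:9]Br>>C[C@@:2]1(CC#N)[S:7][O:4][C:5](C)=[C:9]1Br`

The pair shown is made of two reactions of a single class: from left to right as drawn, a 1,3-dipolar cycloaddition of a sulfine (a thiocarbonyl oxide) to an alkyne each time.

The isopropyl member and the cyanomethyl member share one left-hand partner, the bromoalkyne with its triple bond between C5 and C9, a methyl group on C5 and a bromine on C9. They also share the reacting end of the other partner: C2 carries a methyl group and is double-bonded to S7, S7 carries O4, and the drawing puts a positive charge on S7 and a negative charge on O4. On the right-hand side of each reaction stands one molecule, a ring of five atoms running C2, S7, O4, C5, C9, with no formal charges left. That ring has two bonds the left-hand side lacks: C2-C9 forms and O4-C5 forms. No bond is broken outright. C2-S7 drops to a single bond, and C9-C5 drops to a double bond. The one changed group is the second substituent on C2: the isopropyl member has an isopropyl group there, and the cyanomethyl member has a cyanomethyl group. On both sides of each reaction that group sits directly on C2, an atom whose bonds change, with a methylene carbon between C2 and the cyano group.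

One definition serves both members: right-hand side less left-hand side, taken between the separate, relaxed molecules of the two sides; the same structures, those optimised in the gas phase, are used in both media; the reaction energies compared are electronic ones, from the single level B3LYP-D3(BJ)/def2-SVP; two reaction energies within 1.0 kcal/mol of each other are too close to call; otherwise the more negative one is named as the lower.

The isopropyl member has a reaction energy of -66.0 kcal/mol in the gas phase, the cyanomethyl member one of -67.2 kcal/mol: the cyanomethyl member is lower in reaction energy by 1.2 kcal/mol.

In a conductor-like polarizable continuum model of acetonitrile, -60.8 kcal/mol is computed as the reaction energy of the isopropyl member, -62.7 kcal/mol as that of the cyanomethyl member; the two differ by 1.9 kcal/mol, with the cyanomethyl member the lower.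

Run the cyanomethyl member's reaction forwards and the isopropyl member's backwards, on paper: the energy of that exchange is the cyanomethyl member's reaction energy less the isopropyl member's.

The shifts from the gas phase to the conductor-like model of acetonitrile are +5.2 kcal/mol (the isopropyl member) and +4.5 kcal/mol (the cyanomethyl member); the difference between the two changes by 0.7 kcal/mol, from -1.2 kcal/mol to -1.9 kcal/mol.

For this class the count runs over 566 pairs, which draw on 461 reactions: the median shift of a reaction energy is 4.7 kcal/mol in size, the median change of a difference 0.5 kcal/mol; eight in ten differences change by 1.0 kcal/mol or less; a lower member is named in the gas phase in 435 pairs; in the conductor-like model of acetonitrile that member stays lower in 411, gives way in 1, and the call is too close in 23; this pair is part of that count.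

If the pair is a new one of this class, the difference in the gas phase is kept as the estimate in the conductor-like model of acetonitrile, with 1.0 kcal/mol either way covering eight cases out of ten; the ranking is kept in 411 of 435 ranked pairs; one reaction energy alone shifts by 4.7 kcal/mol in the median, at least double the 0.5 kcal/mol of a difference; the accuracy of the continuum model is not what these counts test.

For this pair the rule is off by 0.7 kcal/mol, a miss within the 1.0 kcal/mol that covers eight pairs in ten; the ranking is the same both times: the cyanomethyl member lies lower in the gas phase and in the conductor-like model of acetonitrile.

How often such an estimate holds was counted on some computed cases of the class; for further cases it may hold less often.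

Oxidised sulfur needs a larger basis than def2-SVP. With the geometries unchanged, a better level, ωB97M-V/def2-TZVP, gives gas-phase reaction energies of -55.6 kcal/mol for the isopropyl member and -57.3 kcal/mol for the cyanomethyl member.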